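`Cc1ccc(/[CH:9]=[CH:8]/[CH2:2][O:1][CH:4]=[CH2:6])cc1`

The benzene ring with its para methyl group sits directly on C9, and that para-tolyl group is the one substituent on the reacting chain. C9 also carries one hydrogen and is double-bonded to C8, with the ring and C2 trans across that double bond. C8 carries one hydrogen and is joined to C2, a methylene tied to the ether oxygen O1. On the other side of O1 stands C4, a carbon with one hydrogen, double-bonded to C6, a bare methylene end. The starting material, `[CH2:6]=[CH:4][O:1][CH2:2]/[CH:8]=[CH:9]/c1ccc(C)cc1`, is an open-chain ether with two unsaturated arms on one oxygen: the short arm C4 and C6, and the long arm C2, C8 and C9 with the ring at its tip. With labels on the reacting atoms, the molecule is `Cc1ccc(/[CH:9]=[CH:8]/[CH2:2][O:1][CH:4]=[CH2:6])cc1`.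

The whole change is `Cc1ccc(/[CH:9]=[CH:8]/[CH2:2][O:1][CH:4]=[CH2:6])cc1>>Cc1ccc([C@@H:9]([CH2:6][CH:4]=[O:1])[CH:8]=[CH2:2])cc1`. C6-C9 forms and O1-C2 breaks in the same step. Along the same chain, C4-O1 rises to a double bond, C2-C8 rises to a double bond, C6-C4 drops to a single bond and C8-C9 drops to a single bond.

The product is `[CH2:2]=[CH:8][C@H:9]([CH2:6][CH:4]=[O:1])c1ccc(C)cc1`, and the ether linkage is gone. O1 is now the oxygen of an aldehyde on C4, and C4 keeps its one hydrogen. C6 is a methylene between that aldehyde carbon and C9. C8 and C2 make up a terminal alkene, with C2 as its methylene end, joined to C9 through C8. The para-tolyl group stays on C9, which is now a saturated carbon with four different groups on it: the hydrogen, the ring, the alkene and the methylene leading to the aldehyde. The product is drawn with one configuration at C9.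

A card of this reaction's class is counted over 55 reactions that we have computed ourselves, each with a path that joins its two ends; each is, as drawn, a Claisen-type [3,3]-sigmatropic rearrangement of an allyl vinyl or allyl aryl ether, sulfide or amine; all of them are computed here along the path that passes through a chair-shaped saddle point, start from a 6-substituted allyl vinyl ether, and vary in the (E) group on the end carbon of the allyl part. At ωB97M-V/def2-TZVP//B3LYP-D3(BJ)/def2-SVP in the gas phase, all energies are electronic; a barrier counts from the minimum at the reactant end of the path. The card's barriers have a median of 31.7 kcal/mol; eight of ten lie between 31.0 kcal/mol and 32.4 kcal/mol. The card's test on itself: each member is left out in turn and given the median of the others; the mean absolute error is 0.4 kcal/mol, and 100% of the estimates lie within two kcal/mol. Made without this reaction, the estimate is 31.7 kcal/mol. The calculation gives a barrier of 31.6 kcal/mol. This barrier lies inside the span in which eight of ten of the card's barriers lie. The estimate came out 0.1 kcal/mol too high, a miss smaller than the card's mean error of 0.4 kcal/mol. At the saddle point, for C6-C9 the card's middle eight tenths run from 2.33 Å to 2.39 Å, the card's estimate is 2.37 Å, the calculated length 2.39 Å; for O1-C2 the card's middle eight tenths run from 1.92 Å to 2.02 Å, the card's estimate is 1.97 Å, the calculated length 2.00 Å. By how far its bonds have changed, this is a central transition state.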